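Start from the drawing: `CCC[C:6]#[N+:2][S-:1].C/[CH:3]=[CH:5]\C=O>>CCC[C:6]1=[N:2][S:1][C@@H:5](C=O)[C@H:3]1C`. A propyl group sits on C6, and N2 carries S1 at the end of the dipole, with the formal charges on N2 and S1. In the other partner a methyl group sits on C3 and an aldehyde group on C5. Two bonds form, C6-C3 and S1-C5, while C3-C5 drops to a single bond and C6-N2 goes from drawn triple to drawn double. The product is drawn with a five-membered ring.

The step drawn here, read from left to right, is a 1,3-dipolar cycloaddition of a nitrile sulfide to an alkene.

A sceptic asks what "the barrier" of this step refers to. Which kind of energy is meant, and from which zero is it counted? Energies are given in electronic energy at ωB97M-V/def2-TZVP//B3LYP-D3(BJ)/def2-SVP in the gas phase, unless something else is named, and a barrier is counted from the separated molecules. For the bare saddle point, the calculation arrives at a barrier in electronic energy above the separated molecules at ωB97M-V/def2-TZVP//B3LYP-D3(BJ)/def2-SVP in the gas phase that comes to 7.2 kcal/mol.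

What has to be known next is the effect of the vibrations. With zero-point energy included, the step carries a barrier in electronic energy with zero-point energy above the separated molecules at ωB97M-V/def2-TZVP//B3LYP-D3(BJ)/def2-SVP in the gas phase that comes to 8.3 kcal/mol.

The enthalpy of activation is the heat content of the saddle point minus that of the starting molecules, with thermal motion at the chosen temperature counted in. For this step the figure is a barrier in enthalpy above the separated molecules at ωB97M-V/def2-TZVP//B3LYP-D3(BJ)/def2-SVP in the gas phase that comes to 7.8 kcal/mol.

And the free energy? Here the step has a barrier in free energy (harmonic, 1 atm) above the separated molecules at ωB97M-V/def2-TZVP//B3LYP-D3(BJ)/def2-SVP in the gas phase that comes to 21.0 kcal/mol. Does the treatment of the low modes matter? The computed figure is a barrier in free energy (low modes after Grimme, 1 atm) above the separated molecules at ωB97M-V/def2-TZVP//B3LYP-D3(BJ)/def2-SVP in the gas phase that comes to 21.8 kcal/mol. What of the standard state? With that changed as well, the step shows a barrier in free energy (low modes after Grimme, 1 M) above the separated molecules at ωB97M-V/def2-TZVP//B3LYP-D3(BJ)/def2-SVP in the gas phase that comes to 19.9 kcal/mol.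

One assumption remains to be tested, the zero itself. Counted from the complex of the two partners the barrier in electronic energy at B3LYP-D3(BJ)/def2-SVP in the gas phase is 9.9 kcal/mol higher than counted from the separated molecules. The depth of the complex is no sharp number here: in a double-zeta basis close partners borrow each other's basis functions, and that lowers both the complex and the transition state by a few kcal/mol against the separated molecules. How high, then, is the climb from the complex in the energy named at the start, and in free energy?

Optimised structures and single points place the step at a barrier in electronic energy above the complex of the two partners at ωB97M-V/def2-TZVP//B3LYP-D3(BJ)/def2-SVP in the gas phase that comes to 15.3 kcal/mol. The free-energy count from that complex yields a barrier in free energy (low modes after Grimme, 1 M) above the complex of the two partners at ωB97M-V/def2-TZVP//B3LYP-D3(BJ)/def2-SVP in the gas phase that comes to 16.8 kcal/mol.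

The path ends with a reaction energy of -39.6 kcal/mol in electronic energy between the minima at the two ends of the path at ωB97M-V/def2-TZVP//B3LYP-D3(BJ)/def2-SVP in the gas phase. The calculation also has a reaction energy of -29.7 kcal/mol in electronic energy between the minima at the two ends of the path at B3LYP-D3(BJ)/def2-SVP in the gas phase.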